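The bonds to be made and broken can all be read from the labelled drawing: `CS[C:2](=[S:9])[O:7][C@@:1]1(C(=O)N(C)C)CC[CH2:3]1>>CS[C:2]([SH:9])=[O:7].CN(C)C(=O)[C:1]1=[CH:3]CC1`. The step drawn here, read from left to right, is a Chugaev elimination. One bond forms, H3-S9, and two break, H3-C3 and C1-O7. The reactant is a single molecule built on a four-membered carbon ring. C1 is the ring carbon that carries the dimethylamide group and the oxygen O7, and C3 is the neighbouring ring carbon, a methylene that holds H3. Beyond O7 stands C2, which bears a methylthio group and a double bond to the sulfur S9. The product side has two molecules. One is a cyclobutene that has the dimethylamide group on C1; with O7 and H3 gone from the ring, C3-C1 rises to a double bond. The other is the fragment made of O7, C2, S9 and the methylthio group, and it now holds H3 as well. In this molecule O7-C2 rises to a double bond, which makes O7 a carbonyl oxygen. C2-S9 drops to a single bond, and S9 is a thiol sulfur bearing the former H3. The geometries, the harmonic frequencies and the energies all come from one level, B3LYP-D3(BJ)/def2-SVP in the gas phase; a reaction energy here is the product side's energy less the reactant side's, taken between the separate, relaxed molecules of the two sides; in this class one molecule becomes two. This step's reaction energy: 17.0 kcal/mol in electronic energy, 12.3 kcal/mol with zero-point energy; the correction is -4.7 kcal/mol. Zero-point energy is what vibrations hold even at absolute zero; where one molecule splits, some of its vibrations turn into translation and rotation of the two parts, which takes from the product side's zero-point energy. Across all classes, over 8,144 computed steps in which one molecule becomes two (none larger than 24 non-hydrogen atoms), the corrections have their median at -3.8 kcal/mol; -5.0 kcal/mol to -2.4 kcal/mol holds four in five; so a step of no known class is estimated by its electronic reaction energy less 3.8 kcal/mol, with 1.4 kcal/mol as the margin. For the 152 steps counted in this class alone the correction has a median of -5.0 kcal/mol and spans -5.5 kcal/mol to -4.5 kcal/mol in four cases of five; this step lies inside that range. The reaction energy with zero-point energy of a further step of this class is estimated by its electronic reaction energy less 5.0 kcal/mol, the margin being 0.5 kcal/mol, as far as that range reaches from the median; neither margin says how accurate a reaction energy is at this level: each measures the spread of the correction. On this step the coarser rule gives 13.2 kcal/mol against 12.3 kcal/mol computed: 0.9 kcal/mol apart, inside the coarser rule's margin of 1.4 kcal/mol. The class's rule yields 17.0 kcal/mol less 5.0 kcal/mol, that is 12.0 kcal/mol, and leaves 0.3 kcal/mol to the computed 12.3 kcal/mol: inside the class's margin of 0.5 kcal/mol; the nearer estimate is the class's.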